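`CC[C:6](=[O:1])[CH:8](O)[O:3]C`

Reading the drawing: C6 is a ketone carbon carrying an ethyl group and the double-bonded O1, and right next to it sits C8, which carries one hydrogen, a hydroxyl group and the methoxy oxygen O3. The step as drawn: `CC[C:6](=[O:1])[CH:8](O)[O:3]C>>CC[C:6]1([O:3]C)[O:1][CH:8]1O`. Sorted by what happens to the bonds, this step stands with steps that start from one molecule, from two public data sets, recomputed alike, in which likewise two carbon-oxygen bonds form, a carbon-oxygen bond breaks and a carbon-oxygen double bond becomes a single bond. For the class it counts which bonds change and which of them share an atom, nothing else in the molecule; no member has more than 10 non-hydrogen atoms. The reactant is one open-chain molecule, a ketone whose neighbouring carbon C8 is a hemiacetal carbon, with its hydroxyl group and its methoxy group on that one atom. The methoxy oxygen O3 changes carbons, taking its methyl group along: C8-O3 breaks and C6-O3 forms. The carbonyl oxygen gets a second carbon partner: C8-O1 forms, and C6-O1 drops to a single bond. At the saddle point the reacting atoms form a ring of four atoms. The product `CC[C:6]1([O:3]C)[O:1][CH:8]1O` is an isomer of the reactant. New in it is a three-membered ring of C6, O1 and C8, an epoxide ring. C6 now bears the ethyl and methoxy groups on top of its two ring bonds, and C8 bears the hydroxyl group and a hydrogen. Both barriers are electronic energies in the gas phase, counted from the minimum at the reactant end of the path, on geometries from B3LYP-D3(BJ)/def2-SVP. The barrier of this step: 69.7 kcal/mol at M06-2X/def2-TZVP; 66.0 kcal/mol at ωB97M-V/def2-TZVP; the move, -3.7 kcal/mol. Eight of ten of the 72 steps of its class computed alike show a move between -3.9 kcal/mol and -2.4 kcal/mol, with a median of -3.0 kcal/mol: this step lies inside that span. A next step of this class computed alike: its barrier at M06-2X/def2-TZVP plus the class's median, give or take 0.9 kcal/mol, is what to expect at ωB97M-V/def2-TZVP: it held in eight of ten or more of these steps. With nothing added this step's barriers at M06-2X/def2-TZVP and at ωB97M-V/def2-TZVP lie 3.7 kcal/mol apart; once the median is added the distance is 0.7 kcal/mol (the sum: 66.7 kcal/mol): within the allowance. This step is one of the 72 steps counted.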